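Bonds to make and break, as drawn in `Clc1cccc([N+:4](=[CH2:5])[CH-:2]/[CH:6]=[CH:10]\[CH3:3])c1>>Clc1cccc([N:4]([CH3:5])/[CH:2]=[CH:6]\[CH:10]=[CH2:3])c1`: H3-C5 forms and H3-C3 breaks. As drawn, from left to right, this step is a [1,6] shift of hydrogen from a methyl group, cis to the dipole on the far carbon of the vinyl group, to the methylene end of a vinyl azomethine ylide, giving an N-methyl-1-aminodiene.

Reading the two sides: on the left, N4 carries a formal plus charge and a double bond to C5, and C2 carries a formal minus charge. On the right, N4 and C2 are neutral, and C5 and C3 have swapped roles as carbons: C5 is now the methyl carbon, C3 the end of the diene. In the drawing, N4-C5 drops to a single bond, C10-C6 drops to a single bond, C6-C2 rises to a double bond and C3-C10 rises to a double bond.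

How high is the saddle point between these two structures? And what does "the barrier" mean here: which number goes with which kind of energy, and where does the count start?

Convention for these notes: unless something else is named, barriers are counted from the reactant at its lowest located minimum and given in electronic energy, in the gas phase, at ωB97M-V/def2-TZVP//B3LYP-D3(BJ)/def2-SVP. The calculation gives a 7.3 kcal/mol barrier in electronic energy above the reactant at its lowest located minimum at ωB97M-V/def2-TZVP//B3LYP-D3(BJ)/def2-SVP in the gas phase.

Next, zero-point energy: here the step has a 5.9 kcal/mol barrier in electronic energy with zero-point energy above the reactant at its lowest located minimum at ωB97M-V/def2-TZVP//B3LYP-D3(BJ)/def2-SVP in the gas phase. At B3LYP-D3(BJ)/def2-SVP in the gas phase, electronic energy with zero-point energy in place of electronic energy lowers the barrier, counted from the reactant at its lowest located minimum, by 1.4 kcal/mol.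

Enthalpy is the next kind, and for it I note a 4.9 kcal/mol barrier in enthalpy above the reactant at its lowest located minimum at ωB97M-V/def2-TZVP//B3LYP-D3(BJ)/def2-SVP in the gas phase. At B3LYP-D3(BJ)/def2-SVP in the gas phase, enthalpy in place of electronic energy lowers the barrier, counted from the reactant at its lowest located minimum, by 2.4 kcal/mol.

Now free energy. The free energy of activation is the difference in Gibbs free energy between the transition state and the starting reactant, the quantity that sets the rate in transition state theory. In its harmonic form, the step has a 7.5 kcal/mol barrier in free energy (harmonic, 1 atm) above the reactant at its lowest located minimum at ωB97M-V/def2-TZVP//B3LYP-D3(BJ)/def2-SVP in the gas phase. At B3LYP-D3(BJ)/def2-SVP in the gas phase, free energy (harmonic, 1 atm) in place of electronic energy moves the barrier, counted from the reactant at its lowest located minimum, by 0.2 kcal/mol: the two values count as about the same.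

With the low modes treated after Grimme, the entry is a 7.1 kcal/mol barrier in free energy (low modes after Grimme, 1 atm) above the reactant at its lowest located minimum at ωB97M-V/def2-TZVP//B3LYP-D3(BJ)/def2-SVP in the gas phase. Then the standard state: for that Grimme treatment I write down a 7.1 kcal/mol barrier in free energy (low modes after Grimme, 1 M) above the reactant at its lowest located minimum at ωB97M-V/def2-TZVP//B3LYP-D3(BJ)/def2-SVP in the gas phase. Back in the harmonic treatment, with the standard state changed as well, the step has a 7.5 kcal/mol barrier in free energy (harmonic, 1 M) above the reactant at its lowest located minimum at ωB97M-V/def2-TZVP//B3LYP-D3(BJ)/def2-SVP in the gas phase.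

Then the starting point of the count: where does the climb begin? The minimum at the reactant end of the path is a starting point of its own, and counted from there the climb comes out as a 4.9 kcal/mol barrier in electronic energy above the minimum at the reactant end of the path at ωB97M-V/def2-TZVP//B3LYP-D3(BJ)/def2-SVP in the gas phase.

The path ends with a reaction energy of -30.8 kcal/mol in electronic energy between the minima at the two ends of the path at ωB97M-V/def2-TZVP//B3LYP-D3(BJ)/def2-SVP in the gas phase. The step also has a reaction energy of -26.7 kcal/mol in electronic energy between the minima at the two ends of the path at B3LYP-D3(BJ)/def2-SVP in the gas phase.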